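B: Where between reactant and product does the saddle point of this step lie?

A: Start from the drawing. The step is `COC(=O)[CH2:9][C@@:3](O)([O-:7])[C:8](C(C)C)=[O:1]>>COC(=O)[CH2:9][C@@:8](C(C)C)([C:3](O)=[O:7])[O-:1]`. The step drawn here, read from left to right, is a 1,2-shift of a carbon group in the hydroxide adduct of an aliphatic 1,2-diketone, the migration step of the benzilic acid rearrangement.

B: What sits on the reacting atoms?

A: C3 carries a hydroxyl group, the oxide oxygen O7 and the methylene carbon C9, which bears the ester group. Its neighbour C8 is a ketone carbon, with O1 and an isopropyl group.

B: Which bonds have to change?

A: C9-C8 forms and C3-C9 breaks, so C9 passes with its ester group from C3 to C8. O7-C3 rises to a double bond and C8-O1 drops to a single bond. C3 ends as the carbon of a carboxylic acid, and O1 ends as an oxide oxygen on C8.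

B: What are the two carbon-carbon distances at the saddle point?

A: The optimised structure has lengths of 2.52 Å for C9-C8 and 2.13 Å for C3-C9 at the transition state. Bond orders are Wiberg bond orders in the IAO basis and charges are IAO charges, at B3LYP-D3(BJ)/ma-def2-SVP (with p functions on hydrogen).

B: How far has each of those bonds come?

A: The saddle point carries a bond order of 0.09 for C9-C8 at the transition state and a bond order of 0.38 for C3-C9. C9-C8 has made 9% of its change in bond order, and C3-C9 has made 58% of its change in bond order. At the transition state, C9-C8 is less advanced than C3-C9.

B: Which bond does the motion across the saddle point stretch?

A: The structure has a single imaginary frequency of 167i cm-1. C3-C9 makes up 97% of the stretching of the two forming and breaking bonds in the imaginary mode, and C9-C8 makes up 3% of the stretching of the two forming and breaking bonds in the imaginary mode.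

B: What charge does the migrating carbon carry on its way?

A: The calculation has C9 with a charge of -0.34 e at the reactant end of the path and C9 with a charge of -0.46 e at the transition state.

B: Back to my opening question: where does that place the saddle point?

A: The two forming and breaking bonds have made 34% of their change in bond order on average, and the transition state is early.

B: How high is the climb, and where does the step end?

A: Unless the sentence names something else, read every energy as electronic energy at ωB97M-V/def2-TZVP on geometries from B3LYP-D3(BJ)/ma-def2-SVP (with p functions on hydrogen) in a conductor-like polarizable continuum model of water and every barrier as measured from the reactant at its lowest located minimum; the geometries were optimised in that medium too. The step has a 15.3 kcal/mol barrier in electronic energy above the reactant at its lowest located minimum at ωB97M-V/def2-TZVP//B3LYP-D3(BJ)/ma-def2-SVP (with p functions on hydrogen) in a conductor-like polarizable continuum model of water. It closes with a reaction energy of -4.5 kcal/mol in electronic energy between the reactant and the product, each at its lowest located minimum at ωB97M-V/def2-TZVP//B3LYP-D3(BJ)/ma-def2-SVP (with p functions on hydrogen) in a conductor-like polarizable continuum model of water.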